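Notes to self, reading the substrate before anything else. The starting structure is `CC(=O)/[CH:7]=[CH:5]/[O:1][CH2:4]/[CH:8]=[CH:9]/C`. An acetyl group sits on C7. C7 is double-bonded to C5, and C5 carries one hydrogen and the ether oxygen O1. O1 is joined to the methylene carbon C4. C4 goes on to C8, C8 is double-bonded to C9, and C9 carries a methyl group. The chain has an acetyl-bearing alkene at one end and a methyl-bearing alkene at the other, with O1 and C4 between them. Both alkenes are drawn trans. C7 and C9 are the two carbons with the groups on them, and they are the pair that get joined.

The overall change is `CC(=O)/[CH:7]=[CH:5]/[O:1][CH2:4]/[CH:8]=[CH:9]/C>>CC(=O)[C@H:7]([C@@H:9](C)[CH:8]=[CH2:4])[CH:5]=[O:1]`. Reading it off the drawing: C7-C9 forms and O1-C4 breaks. C5-O1 rises to a double bond, C4-C8 rises to a double bond, C7-C5 drops to a single bond and C8-C9 drops to a single bond. The transition state holds a ring of six atoms: O1, C5, C7, C9, C8 and C4.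

Where is the fork? The bonds are the same on both paths. They go by the shape of that ring: chair on one, boat on the other, with the acetyl carbonyl s-cis to the reacting C7-C5 double bond on both. The chair path ends in `[CH2:4]=[CH:8][C@H:9](C)[C@H:7]([CH:5]=[O:1])C(C)=O` and the boat path in `[CH2:4]=[CH:8][C@@H:9](C)[C@H:7]([CH:5]=[O:1])C(C)=O`. These two products differ in the relative configuration of C7 and C9.

The forecaster expected that the chair path would have the lower barrier. The forecaster reasoned that a chair would avoid eclipsing along the forming and breaking bonds and would keep the two allylic fragments staggered. The forecaster thought that a boat would suffer eclipsing and would bring the end substituents into closer contact. It reasoned that no ring and no large group would force a boat here. The forecaster argued that the acetyl group would act on both barriers alike. It also guessed a size for the gap between the two barriers.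

Energies are given in electronic energy at ωB97M-V/def2-TZVP//B3LYP-D3(BJ)/def2-SVP in the gas phase, unless something else is named, and a barrier is counted from the reactant at its lowest located minimum. Concerning the order of the two barriers, the blind forecast that the chair path would have the lower barrier holds: the barrier in electronic energy above the reactant at its lowest located minimum at ωB97M-V/def2-TZVP//B3LYP-D3(BJ)/def2-SVP in the gas phase on the chair path, 32.8 kcal/mol, is lower than that on the boat path, 36.1 kcal/mol. The blind forecast of 3.0 kcal/mol for the gap by which the chair path would lie below the other, both barriers taken in electronic energy above the reactant at its lowest located minimum at ωB97M-V/def2-TZVP//B3LYP-D3(BJ)/def2-SVP in the gas phase, came out 0.3 kcal/mol too small, which counts as a hit.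

Side by side, the chair path is favoured over the boat path, of the paths computed, and the barrier in electronic energy above the reactant at its lowest located minimum at ωB97M-V/def2-TZVP//B3LYP-D3(BJ)/def2-SVP in the gas phase of the boat path lies 3.3 kcal/mol above that of the chair path.

Now inside the two saddle points, one question at a time. By bond order is meant the Wiberg bond order in the IAO basis, by charge the IAO charge, at B3LYP-D3(BJ)/def2-SVP. Where does each saddle point stand between reactant and product? The transition state is central in both paths. Next question: how do C7-C9 and O1-C4 compare on each path? O1-C4 is further along than C7-C9 at the chair transition state, and at the boat transition state, O1-C4 is further along than C7-C9. What about the rest of the two saddle points? The two paths are about the same in the mean share of their change in bond order that the two forming and breaking bonds have made, the charge on C7, the charge on O1, the charge on C4, the charge on C9 and the synchronicity, all at the transition state.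

A second pair of barriers sits beside the first: the barrier in electronic energy above the reactant at its lowest located minimum at B3LYP-D3(BJ)/def2-SVP in the gas phase on the chair path, 28.1 kcal/mol, is lower than that on the boat path, 30.0 kcal/mol. Each path ends at its own product. On that side, the reaction energy in electronic energy between the separate, relaxed molecules of the two sides at ωB97M-V/def2-TZVP//B3LYP-D3(BJ)/def2-SVP in the gas phase on the boat path, -9.0 kcal/mol, is higher than that on the chair path, -10.6 kcal/mol.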